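`C[C@H:7]1[CH:3]=[C:2](c2cc(F)cc(F)c2)[CH2:5][N:4]=[N:9]1`

Reading the groups off the drawing: C7 carries a methyl group and one hydrogen, C5 is a methylene with two hydrogens, C3 next to C7 has a single hydrogen, and C2 next to C5 holds a phenyl ring with fluorine on both meta positions.

The step, labels on: `C[C@H:7]1[CH:3]=[C:2](c2cc(F)cc(F)c2)[CH2:5][N:4]=[N:9]1>>C/[CH:7]=[CH:3]\[C:2](c1cc(F)cc(F)c1)=[CH2:5].[N:4]#[N:9]`.

The starting molecule is built on a six-membered ring holding two adjacent nitrogens, one nitrogen-nitrogen double bond and one carbon-carbon double bond. Going round it, C7 is joined to C3, C3 to C2, C2 to C5, C5 to N4, N4 to N9 and N9 back to C7, and C7 is the one stereocentre.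

The ring comes apart at its two carbon-nitrogen bonds: C7-N9 breaks and C5-N4 breaks, and N4 and N9 leave as dinitrogen, with N4-N9 rising to a triple bond. In the remaining carbon chain, C3-C2 drops to a single bond, while C7-C3 and C2-C5 each rise to a double bond. The organic product is an open chain: C5 is now a terminal methylene, and C7, no longer a stereocentre, bears a new double bond drawn in the (Z) form.

This reaction's class has a card (the numbers of one class's reactions, counted together), which rests on 48 reactions of our own computing; each is, as drawn, a retro-Diels-Alder loss of dinitrogen from a 3,6-dihydropyridazine to a diene; they all start from a 3,6-dihydropyridazine with groups beside nitrogen and on the double bond; for each the path counted is the one that forms the new stereogenic double bond in the (Z) form. At ωB97M-V/def2-TZVP//B3LYP-D3(BJ)/def2-SVP in the gas phase, all energies are electronic; a barrier counts from the minimum at the reactant end of the path. The card's median barrier is 14.0 kcal/mol, and eight of ten of its barriers lie between 11.0 kcal/mol and 16.7 kcal/mol. Estimating each member by the median of all the others gives a mean absolute error of 2.1 kcal/mol, and 40% of the members come out within two kcal/mol. The other members' median gives this reaction 14.0 kcal/mol. Calculated, this reaction's barrier is 15.9 kcal/mol. This barrier lies inside the span in which eight of ten of the card's barriers lie. The estimate is 1.9 kcal/mol too low; this miss is about as large as the card's mean error, 2.1 kcal/mol. The card tells the two breaking bonds by their length: in each of its reactions the shorter one and the longer one; at the saddle point, for the shorter breaking bond (C5-N4 here) eight of ten of the card's reactions have 1.71 Å to 1.84 Å, the card estimates 1.80 Å, and the calculation gives 1.82 Å; for the longer breaking bond (C7-N9 here) eight of ten of the card's reactions have 1.85 Å to 1.97 Å, the card estimates 1.88 Å, and the calculation gives 1.90 Å.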